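`c1csc([C:4]#[N+:6][O-:1])c1.N#CC[CH:7]=[CH2:9]`

Let me work this out. Two bonds have to be made: C4-C7 and O1-C9. No bond breaks as drawn. I write the step down and read from it.

`c1csc([C:4]#[N+:6][O-:1])c1.N#CC[CH:7]=[CH2:9]>>N#CC[C@@H:7]1[C:4](c2cccs2)=[N:6][O:1][CH2:9]1`

As drawn, from left to right, this step is a 1,3-dipolar cycloaddition of a nitrile oxide to an alkene.

I go through the atoms. C4 carries the thiophene ring and is bonded to N6, and N6 is bonded to O1. N6 has a formal plus charge and O1 a formal minus charge. C7 and C9 are the alkene carbons. C9 is the methylene end, and C7 carries the chain that ends in the cyano group. C7-C9 drops to a single bond. C4-N6 is drawn triple on the left and double on the right. In the product, C4, N6, O1, C9 and C7 make a ring of five atoms. At the saddle point, these five reacting atoms form a ring too.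

I settle the geometry next. The saddle point and the minima on both sides are optimised at B3LYP-D3(BJ)/def2-SVP, and every other level is a single point on those geometries. What barrier does each level give for this one saddle point? What reaction energy? What is the gap between each level and the geometry's own level?

I fix the convention now: energies are given in electronic energy at B3LYP-D3(BJ)/def2-SVP in the gas phase and a barrier is counted from the separated molecules, unless something else is named. The calculation gives a 9.9 kcal/mol barrier above the separated molecules, in electronic energy at B3LYP-D3(BJ)/def2-SVP in the gas phase.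

Now I go level by level. I start with a 19.5 kcal/mol barrier above the separated molecules, in electronic energy at B3LYP/def2-SVP//B3LYP-D3(BJ)/def2-SVP in the gas phase. Next I write down a 10.3 kcal/mol barrier above the separated molecules, in electronic energy at PBE0-D3(BJ)/def2-SVP//B3LYP-D3(BJ)/def2-SVP in the gas phase. Then comes a 13.9 kcal/mol barrier above the separated molecules, in electronic energy at ωB97X-D/def2-SVP//B3LYP-D3(BJ)/def2-SVP in the gas phase. The last entry is a 14.8 kcal/mol barrier above the separated molecules, in electronic energy at M06-2X/6-311+G(d,p)//B3LYP-D3(BJ)/def2-SVP in the gas phase.

Now the reaction energies. The geometry's own level has a reaction energy of -42.9 kcal/mol between the separate, relaxed molecules of the two sides, in electronic energy at B3LYP-D3(BJ)/def2-SVP in the gas phase. I start the others with a reaction energy of -35.8 kcal/mol between the separate, relaxed molecules of the two sides, in electronic energy at B3LYP/def2-SVP//B3LYP-D3(BJ)/def2-SVP in the gas phase. Next I write down a reaction energy of -49.6 kcal/mol between the separate, relaxed molecules of the two sides, in electronic energy at PBE0-D3(BJ)/def2-SVP//B3LYP-D3(BJ)/def2-SVP in the gas phase. Then comes a reaction energy of -49.5 kcal/mol between the separate, relaxed molecules of the two sides, in electronic energy at ωB97X-D/def2-SVP//B3LYP-D3(BJ)/def2-SVP in the gas phase. The last entry is a reaction energy of -48.9 kcal/mol between the separate, relaxed molecules of the two sides, in electronic energy at M06-2X/6-311+G(d,p)//B3LYP-D3(BJ)/def2-SVP in the gas phase.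

What does the dispersion term do to the barrier? At B3LYP-D3(BJ)/def2-SVP, in electronic energy, the D3(BJ) dispersion term lowers the barrier, counted from the separated molecules, by 9.6 kcal/mol.

Now the gaps for the other levels, in the same order. With B3LYP-D3(BJ)/def2-SVP as the reference, PBE0-D3(BJ)/def2-SVP//B3LYP-D3(BJ)/def2-SVP moves the barrier, counted from the separated molecules, by no more than 0.4 kcal/mol, in electronic energy in the gas phase: the two values count as about the same. I take the next one: with B3LYP-D3(BJ)/def2-SVP as the reference, ωB97X-D/def2-SVP//B3LYP-D3(BJ)/def2-SVP gives a barrier, counted from the separated molecules, that is 4.0 kcal/mol higher, in electronic energy in the gas phase. I close the list: with B3LYP-D3(BJ)/def2-SVP as the reference, M06-2X/6-311+G(d,p)//B3LYP-D3(BJ)/def2-SVP gives a barrier, counted from the separated molecules, that is 4.9 kcal/mol higher, in electronic energy in the gas phase.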